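An acetyl group at one end of a chain of three nitrogen atoms, methyl groups on the other two nitrogens and a thienyl group on one alkyne carbon are the substituents at the reacting atoms in `CC(=O)[N-:5]/[N+:9](C)=[N:2]/C.c1csc([C:8]#[CH:1])c1>>CC(=O)[N:5]1[N:9](C)[N:2](C)[C:8](c2cccs2)=[CH:1]1`. The step drawn here, read from left to right, is a 1,3-dipolar cycloaddition of an azimine to an alkyne. The azimine `C/[N:2]=[N+:9](\C)[N-:5]C(C)=O` is an open chain. N5, at one end, carries the acetyl group and the formal negative charge. N9, in the middle, carries a methyl group and the formal positive charge. N2, at the other end, carries a methyl group and is drawn with a double bond to N9. The alkyne `[CH:1]#[C:8]c1cccs1` has its triple bond between C8 and C1. C8 is bonded to the ring carbon next to sulfur in the thiophene ring, and C1 carries a hydrogen atom. The ends of the nitrogen chain pair with the alkyne carbons in one particular way: the methyl-bearing N2 meets the thienyl-bearing C8, and the acetyl-bearing N5 meets the hydrogen-bearing C1. Two bonds form, N2-C8 and N5-C1. N2-N9 drops to a single bond, and C8-C1 drops from a triple to a double bond. At the saddle point the reacting atoms form a ring of five atoms. The product `CC(=O)[N:5]1[CH:1]=[C:8](c2cccs2)[N:2](C)[N:9]1C` holds a new ring of five atoms, three nitrogen atoms in a row closed by C8 and C1, with no formal charge left; each reacting atom keeps the group it brought. Barriers from the separated molecules, in electronic energy, in the gas phase, on geometries optimised at B3LYP-D3(BJ)/def2-SVP. +5.4 kcal/mol: by so much this step's barrier moves from B3LYP-D3(BJ)/def2-SVP, 5.1 kcal/mol, to B3LYP-D3(BJ)/def2-TZVP, 10.5 kcal/mol. For that change the class's median is +5.2 kcal/mol over 255 steps computed alike; eight of ten lie between +3.7 kcal/mol and +6.3 kcal/mol; this step lies inside that span. Add the class's median to a barrier at B3LYP-D3(BJ)/def2-SVP: in eight of ten or more of these steps the sum lay within 1.5 kcal/mol of the barrier at B3LYP-D3(BJ)/def2-TZVP; on a next step of the class allow for as much. For this step the sum is 10.3 kcal/mol and the barrier at B3LYP-D3(BJ)/def2-TZVP 10.5 kcal/mol: 0.2 kcal/mol apart, within the allowance.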